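What does a trifluoromethyl group in place of a methyl group on one alkene carbon do to the addition of that alkene across a tetrazine ring? The ring partner is `C[c:6]1[n:10][n:8][cH:2][n:3][n:1]1` in both members, with a methyl group on C6 and a hydrogen on C2. The alkene is `[CH2:9]=[C:5](C)C` in the methyl member and `[CH2:9]=[C:5](C)C(F)(F)F` in the trifluoromethyl member. Each alkene has a methylene end, C9, and a substituted end, C5, and C5 carries one methyl group in both members beside the group that varies.

Two bonds form: C6-C9 and C2-C5. In the same step C9-C5 drops to a single bond, N1-N3 rises to a double bond, and N10-N8 rises to a double bond. The varied group sits directly on C5, an atom that gains a bond, and C9 stands next to that atom. The trifluoromethyl group carries three fluorine atoms where the methyl group carries three hydrogens. How high is the barrier in each member? What happens at C2-C5, and what happens at C6-C9, one atom removed from the group?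

For the energies that come next, unless something else is named, an energy here is an electronic energy at ωB97M-V/def2-TZVP on geometries from B3LYP-D3(BJ)/def2-SVP in the gas phase, and a barrier is counted from the separated molecules. Going from the methyl member to the trifluoromethyl member raises the barrier in electronic energy above the separated molecules at ωB97M-V/def2-TZVP//B3LYP-D3(BJ)/def2-SVP in the gas phase by 2.4 kcal/mol, from 14.0 kcal/mol to 16.4 kcal/mol.

Now the two transition states, taken bond by bond. Throughout, by bond order is meant the Wiberg bond order in the IAO basis, by charge the IAO charge, at B3LYP-D3(BJ)/def2-SVP. The transition state is early in both members. The new bond on the carbon that carries the group is C2-C5, and its counterpart at the methylene end is C6-C9. How far has each come, and what charge sits on the ring carbons and on C9? The two members are about the same in the share of its change in bond order that C6-C9 has made, the share of its change in bond order that C2-C5 has made, the charge on C6, the charge on C2 and the charge on C9, all at the transition state. Within the trifluoromethyl member, C6-C9 and C2-C5 are about equally far along at the transition state of the trifluoromethyl member.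

That leaves the atom carrying the group. What charge sits on C5? The charge on C5 at the transition state of the trifluoromethyl member, -0.01 e, is more negative than that at the transition state of the methyl member, 0.07 e.

Where does the step end? In `C[C:5]1(C)[CH2:9][C@:6]2(C)[N:1]=[N:3][C@H:2]1[N:8]=[N:10]2` and `C[C@@:5]1(C(F)(F)F)[CH2:9][C@:6]2(C)[N:10]=[N:8][C@H:2]1[N:3]=[N:1]2`, C6 and C2 are linked through N10 and N8, through N1 and N3, and through C9 and C5. Between the two sides of the reaction, the reaction energy in electronic energy between the separate, relaxed molecules of the two sides at ωB97M-V/def2-TZVP//B3LYP-D3(BJ)/def2-SVP in the gas phase for the trifluoromethyl member, -23.5 kcal/mol, is higher than that for the methyl member, -24.7 kcal/mol.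

Last comes the barrier from the geometry's own calculation: the barrier in electronic energy above the separated molecules at B3LYP-D3(BJ)/def2-SVP in the gas phase for the trifluoromethyl member, 12.0 kcal/mol, is higher than that for the methyl member, 9.8 kcal/mol.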